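Question: follow the ring opening of `Oc1c[nH][c+](O)[n-]1` to `[NH-][C+](O)N=C=CO` along its computed path, and say where the transition state lies, how high it stands and in which sequence the bonds change.

At the reactant end the molecule is a ring of five atoms. With labels it is written `O[c+:2]1[n-:1][c:6]([OH:4])[cH:8][nH:7]1`. N1 is joined to C2 and to C6, C6 to C8, C8 to N7, and N7 closes the ring back to C2. C2 bears a hydroxyl group and a formal positive charge, N1 a formal negative charge. C6 bears the hydroxyl group whose oxygen is O4, C8 bears one hydrogen, and N7 bears one hydrogen.

The product, `O[C+:2]([N:1]=[C:6]=[CH:8][OH:4])[NH-:7]`, is an open chain. Reading the two structures side by side gives three events. C8-N7 breaks, so the ring opens. C6-O4 breaks and O4-C8 forms, so the hydroxyl group moves from C6 to the neighbouring carbon C8. In the drawn product C6 is doubly bonded on both sides, to N1 and to C8, and the formal negative charge stands on N7.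

Three questions are open. Does the ring open while the hydroxyl group moves, or do these events come one after the other? Where on the path is the highest point? How high is it?

Two conventions come before any number: bond orders are Wiberg bond orders in the IAO basis, and what follows is electronic energy at B3LYP-D3(BJ)/def2-SVP in the gas phase wherever nothing else is named, with each barrier counted from the minimum at the reactant end of the path.

On the sequence, the calculation gives a definite order for the ring bond and the new bond to oxygen: along the path C8-N7 changes before O4-C8. For the ring bond and the old bond to oxygen, along the path C8-N7 changes before C6-O4.

The place to look next is the middle of the stretch, with attention on the gap between C8 and N7 and on O4 between its two carbons. The calculation finds that 50% into the stretch of the path in which the bonds change, the electronic energy at B3LYP-D3(BJ)/def2-SVP in the gas phase stands at 100.5 kcal/mol above the minimum at the reactant end of the path; O4-C8 is 1.91 Å long (bond order 0.46), C6-O4 is 1.44 Å long (0.85), C8-N7 is 3.10 Å long (0.05).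

Where is the top from here? According to the calculation, the transition state comes at 64% of the stretch of the path in which the bonds change. Its height comes out as a barrier of 102.3 kcal/mol in electronic energy above the minimum at the reactant end of the path at B3LYP-D3(BJ)/def2-SVP in the gas phase. The second method, on the same geometries, gives a barrier of 99.7 kcal/mol in electronic energy above the minimum at the reactant end of the path at ωB97M-V/def2-TZVP//B3LYP-D3(BJ)/def2-SVP in the gas phase.

What remains is the product side of the top, where the thing to look at is again O4 and its two contacts to C6 and C8. There the calculation shows that 75% into the stretch of the path in which the bonds change, the electronic energy at B3LYP-D3(BJ)/def2-SVP in the gas phase stands at 98.2 kcal/mol above the minimum at the reactant end of the path; O4-C8 is 1.53 Å long (bond order 0.81), C6-O4 is 1.78 Å long (0.41), C8-N7 is 3.48 Å long (0.04).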